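At the reactant end of the path stand two partners, the sulfine `C/C(=[S+]\[O-])C1OCCO1` and the alkene `C=CC(F)(F)F`. With its reacting atoms labelled, the step is drawn as `C/[C:4](C1OCCO1)=[S+:7]\[O-:9].FC(F)(F)[CH:3]=[CH2:6]>>C[C@@:4]1(C2OCCO2)[S:7][O:9][CH2:6][C@@H:3]1C(F)(F)F`. As drawn, from left to right, this step is a 1,3-dipolar cycloaddition of a sulfine (a thiocarbonyl oxide) to an alkene.

In the sulfine, C4 carries a methyl group and a five-membered ring that holds two oxygen atoms. C4 is joined by a double bond to S7, which bears the formal positive charge, and O9, bonded to S7, bears the formal negative charge. In the alkene, C3 carries the trifluoromethyl group and C6 is the methylene end. The three-atom unit C4, S7, O9 has its two ends at C4 and O9, and these are the atoms that bond to the alkene: two bonds form, C4-C3 and O9-C6. The drawn product holds a new five-membered ring. Its atoms run in the sequence C4, S7, O9, C6, C3, with the methyl group and the oxygen-bearing ring still on C4 and the trifluoromethyl group still on C3. In the drawing, C4-S7 drops to a single bond, C3-C6 drops to a single bond, and the formal charges on sulfur and oxygen are gone.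

The drawing gives the connectivity at both ends and says nothing about the path between them. How high is the barrier on the way to the new ring? In how many stages does the path run? Where along the stretch in which the bonds change does the transition state lie? And do C4-C3 and O9-C6 change together or one after the other?

The level is B3LYP-D3(BJ)/def2-SVP in the gas phase and the energies are given in electronic energy, unless something else is named; a barrier is counted from the complex of the two partners. Charges are IAO charges and bond orders are Wiberg bond orders in the IAO basis. As to the stages, the path runs in one stage.

What there is to look at along the path is the separation of C4 from C3 and of O9 from C6. On the climb, 26% into the stretch of the path in which the bonds change, the electronic energy at B3LYP-D3(BJ)/def2-SVP in the gas phase stands at 14.7 kcal/mol above the complex of the two partners; C4-C3 is 2.56 Å long (bond order 0.12), O9-C6 is 2.29 Å long (0.16).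

The next place to look at is the saddle point. The transition state comes at 51% of the stretch of the path in which the bonds change, and judged by how far the bond changes have come, the transition state is early. At this saddle point the reacting atoms form a ring of five atoms, and the path is the endo one. The saddle point carries a 19.9 kcal/mol barrier in electronic energy above the complex of the two partners at B3LYP-D3(BJ)/def2-SVP in the gas phase. Beside it stands a 27.9 kcal/mol barrier in electronic energy above the complex of the two partners at ωB97M-V/def2-TZVP//B3LYP-D3(BJ)/def2-SVP in the gas phase.

Which of the two new bonds has come further at the saddle point? At the transition state, O9-C6 and C4-C3 are about equally far along. Taken bond by bond, O9-C6 is half changed at 56% of the stretch of the path in which the bonds change, and C4-C3 is half changed at 60% of that stretch.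

The same two separations stay in view on the other side of the saddle point. Beyond the saddle point, 73% into the stretch of the path in which the bonds change, the electronic energy at B3LYP-D3(BJ)/def2-SVP in the gas phase stands at 11.1 kcal/mol above the complex of the two partners; C4-C3 is 2.07 Å long (bond order 0.67), O9-C6 is 1.75 Å long (0.74). The point at 73% of that stretch is not the path's end: its energy stands 45.4 kcal/mol above the minimum at the product end of the path. The whole step carries a -34.3 kcal/mol reaction energy in electronic energy between the minima at the two ends of the path at B3LYP-D3(BJ)/def2-SVP in the gas phase. A basis as small as def2-SVP describes oxidised sulfur poorly. With the geometries unchanged, a better level, ωB97M-V/def2-TZVP, gives this step a reaction energy of -28.4 kcal/mol.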